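`C[N-:4][N+:6]#[C:2]C(F)(F)F.CC(C)OC[C:3]#[CH:1]`

Exam question: trace the bonds of this step along its path, give its barrier, and say where its transition state lies.

The ring of reacting atoms has five members, C2, N6, N4, C1 and C3, and the reaction as drawn shows where each of them comes from: `C[N-:4][N+:6]#[C:2]C(F)(F)F.CC(C)OC[C:3]#[CH:1]>>CC(C)OC[c:3]1[c:2](C(F)(F)F)[n:6][n:4](C)[cH:1]1`. As drawn, from left to right, this step is a 1,3-dipolar cycloaddition of a nitrile imine to an alkyne.

On the left stands `C[N-:4][N+:6]#[C:2]C(F)(F)F`. Its chain runs from the methyl group on N4 through N6 to C2, and C2 carries the trifluoromethyl group. N6 is joined to C2 by a triple bond. The second molecule on the left is `CC(C)OC[C:3]#[CH:1]`. C1 is the terminal alkyne carbon and carries a hydrogen, while C3 is joined to it by a triple bond and carries the methylene group, which leads through oxygen to the isopropyl group. The right side is `CC(C)OC[c:3]1[c:2](C(F)(F)F)[n:6][n:4](C)[cH:1]1`. In it, C2 still carries the trifluoromethyl group, C3 the methylene group with its oxygen and isopropyl group, N4 the methyl group, and C1 its hydrogen.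

Two bonds form. C2-C3 forms between the carbon that bears the trifluoromethyl group and the carbon that bears the methylene group, and N4-C1 forms between the methylated nitrogen and the terminal carbon. The links C2-N6, N6-N4 and C3-C1 are present on both sides of the reaction, as ring links on the right. On the left, C2-N6 and C3-C1 are drawn as triple bonds.

For what comes now, energies are given in electronic energy at B3LYP-D3(BJ)/def2-SVP in the gas phase and a barrier is counted from the complex of the two partners, unless something else is named. Throughout, the bond orders are of Wiberg's kind, in the IAO basis and the charges are IAO charges.

The atoms to look at are C2 and C3, and N4 and C1. Once 2% of the stretch of the path in which the bonds change lies behind, the electronic energy at B3LYP-D3(BJ)/def2-SVP in the gas phase has come to 6.4 kcal/mol above the complex of the two partners; C2-C3 measures 2.60 Å (bond order 0.07), N4-C1 measures 2.65 Å (0.07). The path runs in one stage.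

Where does the transition state lie? The transition state is reached at 21% of the stretch of the path in which the bonds change. How far have the two forming bonds come there? The two forming bonds have made 15% of their change in bond order at the transition state, on average: by that measure (under 40% early, over 60% late) it is early; where it lies on the way, in per cent of the stretch, is another measure. How high is the barrier? The path has an 8.5 kcal/mol barrier above the complex of the two partners, in electronic energy at B3LYP-D3(BJ)/def2-SVP in the gas phase. Beside it stands a 10.9 kcal/mol barrier above the complex of the two partners, in electronic energy at ωB97M-V/def2-TZVP//B3LYP-D3(BJ)/def2-SVP in the gas phase.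

On the other side of the transition state the atoms to look at are again C2 and C3, and N4 and C1. Once 74% of the stretch of the path in which the bonds change lies behind, the electronic energy at B3LYP-D3(BJ)/def2-SVP in the gas phase has come to 50.7 kcal/mol below the complex of the two partners; C2-C3 measures 1.64 Å (bond order 1.03), N4-C1 measures 1.73 Å (0.94). The path goes on beyond the point at 74% of that stretch: the energy there is still 62.0 kcal/mol above the minimum at the product end of the path. The step has a -112.7 kcal/mol reaction energy between the minima at the two ends of the path, in electronic energy at B3LYP-D3(BJ)/def2-SVP in the gas phase.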